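The question is how high the barrier of the step `N[CH2:9][OH:4].O=[N:1][O:3]O>>N[CH:9]=[O:4].O[OH:3].O=[NH:1]` stands at each of four levels of theory, all applied to one set of optimised structures.

In `N[CH2:9][OH:4]`, C9 carries an amino group, the hydroxyl oxygen O4 with its hydrogen H4, and the hydrogen H9. In `O=[N:1][O:3]O`, N1 carries a doubly bonded oxygen and is linked to O3, and O3 in turn carries a hydroxyl group. Two hydrogens change places: H9 leaves C9 for N1, and H4 leaves O4 for O3. Three bonds break, namely C9-H9, O4-H4 and O3-N1. Two bonds form, namely H9-N1 and H4-O3. C9-O4 rises to a double bond. The amino group stays on C9 in `N[CH:9]=[O:4]`, O3 keeps its hydroxyl group in `O[OH:3]`, and N1 keeps its doubly bonded oxygen in `[NH:1]=O`. At the saddle point the reacting atoms form a ring of six atoms: C9, H9, N1, O3, H4 and O4.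

The saddle point and the minima on both sides were optimised at B3LYP-D3(BJ)/def2-SVP, and every other level named here is a single point on those structures. What barrier and what reaction energy belong to the geometry's own level? What does the dispersion term do to the barrier? How far do the remaining levels stand from the geometry's own level?

The level is B3LYP-D3(BJ)/def2-SVP in the gas phase and the energies are given in electronic energy, unless something else is named; a barrier is counted from the separated molecules. For the saddle point, the calculation gives a barrier of 18.6 kcal/mol in electronic energy above the separated molecules at B3LYP-D3(BJ)/def2-SVP in the gas phase. The step as a whole carries a reaction energy of 5.5 kcal/mol in electronic energy between the separate, relaxed molecules of the two sides at B3LYP-D3(BJ)/def2-SVP in the gas phase.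

The next level keeps the basis set and leaves out the dispersion term. It yields a barrier of 22.1 kcal/mol in electronic energy above the separated molecules at B3LYP/def2-SVP//B3LYP-D3(BJ)/def2-SVP in the gas phase. For the step as a whole it yields a reaction energy of 3.7 kcal/mol in electronic energy between the separate, relaxed molecules of the two sides at B3LYP/def2-SVP//B3LYP-D3(BJ)/def2-SVP in the gas phase. At B3LYP-D3(BJ)/def2-SVP, in electronic energy, the D3(BJ) dispersion term lowers the barrier, counted from the separated molecules, by 3.5 kcal/mol.

Two levels remain, and each brings another functional and another basis set. The first of them, M06-2X/def2-TZVP, places the saddle point at a barrier of 36.6 kcal/mol in electronic energy above the separated molecules at M06-2X/def2-TZVP//B3LYP-D3(BJ)/def2-SVP in the gas phase. The step as a whole then has a reaction energy of 2.0 kcal/mol in electronic energy between the separate, relaxed molecules of the two sides at M06-2X/def2-TZVP//B3LYP-D3(BJ)/def2-SVP in the gas phase. Set against B3LYP-D3(BJ)/def2-SVP, M06-2X/def2-TZVP//B3LYP-D3(BJ)/def2-SVP raises the barrier, counted from the separated molecules, by 17.9 kcal/mol, both in electronic energy in the gas phase.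

The second of them, ωB97M-V/def2-TZVP, places the saddle point at a barrier of 36.8 kcal/mol in electronic energy above the separated molecules at ωB97M-V/def2-TZVP//B3LYP-D3(BJ)/def2-SVP in the gas phase. The step as a whole then has a reaction energy of 2.7 kcal/mol in electronic energy between the separate, relaxed molecules of the two sides at ωB97M-V/def2-TZVP//B3LYP-D3(BJ)/def2-SVP in the gas phase. Set against B3LYP-D3(BJ)/def2-SVP, ωB97M-V/def2-TZVP//B3LYP-D3(BJ)/def2-SVP raises the barrier, counted from the separated molecules, by 18.2 kcal/mol, both in electronic energy in the gas phase.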